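Let us start with what is drawn. The nitrone `C/[N+:6]([O-:8])=[CH:3]/c1cccc(Cl)c1` carries a methyl group on N6, a formal positive charge on N6 and a formal negative charge on O8, and the chlorophenyl ring sits on C3. Its partner is `C1[CH:7]=[CH:4]1`, a three-membered ring whose double bond joins C7 and C4. In the product `C[N:6]1[O:8][C@@H:4]2C[C@@H:7]2[C@@H:3]1c1cccc(Cl)c1` the C3-C7 bond forms and the O8-C4 bond forms. C3-N6 drops to a single bond, and C7-C4 drops to a single bond. The reacting atoms form a ring of five atoms at the transition state, and the arrangement is exo.

How high is the climb, and what does the reaction give back? The forecaster reasoned that the aryl group conjugates with the nitrone and steadies the reactant somewhat, which should push the barrier up slightly. The forecaster judged that the small ring of the alkene partner matters more, and it thought that the pi orbitals of that double bond lie high and react eagerly. A low barrier for a nitrone addition was therefore expected. The forecaster also argued that two sigma bonds are bought with two pi bonds while the small ring relaxes, so the reaction should be strongly downhill.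

Before any number we fix the convention: barriers are counted from the separated molecules; unless something else is named they are given in electronic energy, in the gas phase, at ωB97M-V/def2-TZVP//B3LYP-D3(BJ)/def2-SVP. For this saddle point the calculation finds an 8.7 kcal/mol barrier in electronic energy above the separated molecules at ωB97M-V/def2-TZVP//B3LYP-D3(BJ)/def2-SVP in the gas phase. On the climb, the blind forecast of 9.5 kcal/mol for the barrier in electronic energy above the separated molecules at ωB97M-V/def2-TZVP//B3LYP-D3(BJ)/def2-SVP in the gas phase lies 0.8 kcal/mol over the calculated value and counts as a hit. The blind forecast of -52.0 kcal/mol for the reaction energy in electronic energy between the separate, relaxed molecules of the two sides at ωB97M-V/def2-TZVP//B3LYP-D3(BJ)/def2-SVP in the gas phase lies 3.8 kcal/mol over the calculated value.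

Now we walk through the kinds of energy. Zero-point energy is the vibrational energy that a molecule keeps even in its lowest vibrational state. With it included we write a 9.9 kcal/mol barrier in electronic energy with zero-point energy above the separated molecules at ωB97M-V/def2-TZVP//B3LYP-D3(BJ)/def2-SVP in the gas phase. For the enthalpy, going from electronic energy to enthalpy at B3LYP-D3(BJ)/def2-SVP in the gas phase moves the barrier, counted from the separated molecules, by 0.5 kcal/mol, which counts as about the same. Next on the board, going from electronic energy to free energy (harmonic, 1 atm) at B3LYP-D3(BJ)/def2-SVP in the gas phase raises the barrier, counted from the separated molecules, by 13.6 kcal/mol. With the other treatment of the low modes we have a 22.5 kcal/mol barrier in free energy (low modes after Grimme, 1 atm) above the separated molecules at ωB97M-V/def2-TZVP//B3LYP-D3(BJ)/def2-SVP in the gas phase. Changing the standard state as well leaves us with a 20.7 kcal/mol barrier in free energy (low modes after Grimme, 1 M) above the separated molecules at ωB97M-V/def2-TZVP//B3LYP-D3(BJ)/def2-SVP in the gas phase.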